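In `CO[c:8]1nc[cH:7][n:5][n:4]1.Fc1ccc(C[C:2]#[CH:1])cc1>>CO[c:8]1nc[cH:7][cH:1][c:2]1Cc1ccc(F)cc1.[N:5]#[N:4]`, C8-C2 and C7-C1 have to form, and C8-N4 and N5-C7 have to break. The six-membered ring of `CO[c:8]1nc[cH:7][n:5][n:4]1` holds three nitrogen atoms, with N4 and N5 as neighbours, and C8 carries the methoxy group. In `[CH:1]#[C:2]Cc1ccc(F)cc1` the carbon C1 bears the terminal hydrogen, and C2 bears the methylene group that links the triple bond to the fluorinated benzene ring. Reading the two sides against each other, C8 and C7 end up joined through C2 and C1, and N4 and N5 depart as `N#N`. The new six-membered ring of `CO[c:8]1nc[cH:7][cH:1][c:2]1Cc1ccc(F)cc1` keeps C8, C7, the remaining nitrogen atom and the carbon next to it. The saddle point of this step and the minima on both sides were optimised at B3LYP-D3(BJ)/def2-SVP in the gas phase. As drawn, from left to right, this step is a Diels-Alder reaction of a triazine or pyridazine with an alkyne in which dinitrogen leaves in the same kinetic step. From the saddle point the path followed at this level leads down to the aromatic ring and dinitrogen and passes the bicyclic adduct's geometry without stopping at a minimum.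

Three questions remain open for this saddle point. How high does it stand above the separated molecules? What do other levels give on the very same structures? And how far apart do they place the two sides of the reaction? Here the level is B3LYP-D3(BJ)/def2-SVP in the gas phase, energies are told in electronic energy and a barrier is measured from the separated molecules, save where something else is named. Each further level in this discussion is a single point on those optimised structures, with the geometries left as they are.

The calculation assigns the step a barrier of 19.6 kcal/mol in electronic energy above the separated molecules at B3LYP-D3(BJ)/def2-SVP in the gas phase. The single point that retains the geometry's functional and exchanges its basis set supplies a barrier of 18.3 kcal/mol in electronic energy above the separated molecules at B3LYP-D3(BJ)/6-31G(d)//B3LYP-D3(BJ)/def2-SVP in the gas phase. The single point that exchanges both functional and basis set comes to a barrier of 24.7 kcal/mol in electronic energy above the separated molecules at M06-2X/def2-TZVP//B3LYP-D3(BJ)/def2-SVP in the gas phase.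

Now the two sides of the reaction. For the step as a whole, the calculation arrives at a reaction energy of -99.9 kcal/mol in electronic energy between the separate, relaxed molecules of the two sides at B3LYP-D3(BJ)/def2-SVP in the gas phase. The single point with the exchanged basis set yields a reaction energy of -99.7 kcal/mol in electronic energy between the separate, relaxed molecules of the two sides at B3LYP-D3(BJ)/6-31G(d)//B3LYP-D3(BJ)/def2-SVP in the gas phase. The single point with both exchanged yields a reaction energy of -99.4 kcal/mol in electronic energy between the separate, relaxed molecules of the two sides at M06-2X/def2-TZVP//B3LYP-D3(BJ)/def2-SVP in the gas phase.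

What remains is the size of each departure from the geometry's own level, taken for the barrier alone. For the single point with the exchanged basis set, going from B3LYP-D3(BJ)/def2-SVP to B3LYP-D3(BJ)/6-31G(d)//B3LYP-D3(BJ)/def2-SVP, in electronic energy in the gas phase, lowers the barrier, counted from the separated molecules, by 1.3 kcal/mol. For the single point with both exchanged, going from B3LYP-D3(BJ)/def2-SVP to M06-2X/def2-TZVP//B3LYP-D3(BJ)/def2-SVP, in electronic energy in the gas phase, raises the barrier, counted from the separated molecules, by 5.1 kcal/mol.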